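`CN(C)C(=O)c1cnc[c:3]([N:7]=[N+:9]=[N-:8])[n:2]1`

In the reactant, an azide group sits on C3 of a six-membered ring that holds two nitrogen atoms. Within the azide group, N7 is bonded to C3, N9 stands in the middle with a formal positive charge, and the terminal N8 carries a formal negative charge. The ring nitrogen N2 is bonded to C3 on one side and, on the other side, to the ring carbon that bears the dimethylamide group. The azide group and the dimethylamide group therefore flank N2, and N2 is the ring atom that the terminal N8 can reach. The step as drawn is `CN(C)C(=O)c1cnc[c:3]([N:7]=[N+:9]=[N-:8])[n:2]1>>CN(C)C(=O)c1cnc[c:3]2[n:7][n:9][n:8][n:2]12`.

As drawn, from left to right, this step is an azide-tetrazole ring closure.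

The new bond N2-N8 forms in this step. The product has a five-membered ring made of C3, N7, N9, N8 and N2, and this ring shares the atoms N2 and C3 with the six-membered ring. The product as drawn carries no formal charges.

The saddle point and the minima on both sides were optimised at B3LYP-D3(BJ)/def2-SVP in gas phase, and every other level here is a single point on those geometries. How high is the barrier at each level? What sign does the reaction energy take at each level? How far do the values lie from those of the geometry's own level?

The setting, unless another is named: electronic energy, B3LYP-D3(BJ)/def2-SVP, the gas phase, with a barrier measured from the reactant at its lowest located minimum. For this step, the calculation gives a barrier of 21.9 kcal/mol above the reactant at its lowest located minimum, in electronic energy at B3LYP-D3(BJ)/def2-SVP in the gas phase. The single points come next, starting with a barrier of 23.0 kcal/mol above the reactant at its lowest located minimum, in electronic energy at B3LYP/def2-SVP//B3LYP-D3(BJ)/def2-SVP in the gas phase. A change of basis set brings a barrier of 21.2 kcal/mol above the reactant at its lowest located minimum, in electronic energy at B3LYP-D3(BJ)/def2-TZVP//B3LYP-D3(BJ)/def2-SVP in the gas phase. Another single point yields a barrier of 22.2 kcal/mol above the reactant at its lowest located minimum, in electronic energy at M06-2X/6-31G(d)//B3LYP-D3(BJ)/def2-SVP in the gas phase. The series closes with a barrier of 20.6 kcal/mol above the reactant at its lowest located minimum, in electronic energy at PBE0-D3(BJ)/def2-TZVP//B3LYP-D3(BJ)/def2-SVP in the gas phase.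

Now the reaction energies, taken in the same order. The geometry's own level has a reaction energy that comes to 4.0 kcal/mol between the reactant and the product, each at its lowest located minimum, in electronic energy at B3LYP-D3(BJ)/def2-SVP in the gas phase. The next entry is a reaction energy that comes to 5.4 kcal/mol between the reactant and the product, each at its lowest located minimum, in electronic energy at B3LYP/def2-SVP//B3LYP-D3(BJ)/def2-SVP in the gas phase. Then comes a reaction energy that comes to 3.5 kcal/mol between the reactant and the product, each at its lowest located minimum, in electronic energy at B3LYP-D3(BJ)/def2-TZVP//B3LYP-D3(BJ)/def2-SVP in the gas phase. The calculation also contains a reaction energy that comes to -2.2 kcal/mol between the reactant and the product, each at its lowest located minimum, in electronic energy at M06-2X/6-31G(d)//B3LYP-D3(BJ)/def2-SVP in the gas phase. The series ends with a reaction energy that comes to -2.1 kcal/mol between the reactant and the product, each at its lowest located minimum, in electronic energy at PBE0-D3(BJ)/def2-TZVP//B3LYP-D3(BJ)/def2-SVP in the gas phase.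

What separates each barrier from that of the geometry's own level? The dispersion term has a number of its own, since at B3LYP-D3(BJ)/def2-SVP, in electronic energy, the D3(BJ) dispersion term lowers the barrier, counted from the reactant at its lowest located minimum, by 1.1 kcal/mol. One basis set on, from B3LYP-D3(BJ)/def2-SVP to B3LYP-D3(BJ)/def2-TZVP//B3LYP-D3(BJ)/def2-SVP the barrier, counted from the reactant at its lowest located minimum, moves by 0.7 kcal/mol: the two values count as about the same; both barriers are in electronic energy in the gas phase. For the next level in the series, from B3LYP-D3(BJ)/def2-SVP to M06-2X/6-31G(d)//B3LYP-D3(BJ)/def2-SVP the barrier, counted from the reactant at its lowest located minimum, moves by 0.3 kcal/mol: the two values count as about the same; both barriers are in electronic energy in the gas phase. And for the remaining level, from B3LYP-D3(BJ)/def2-SVP to PBE0-D3(BJ)/def2-TZVP//B3LYP-D3(BJ)/def2-SVP the barrier, counted from the reactant at its lowest located minimum, falls by 1.3 kcal/mol; both barriers are in electronic energy in the gas phase.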